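A first look at the structures goes to a ring of six atoms: `O=[S@:6]1[CH2:2][CH:3]=[CH:7][C@H:9](c2ccc(Br)cc2)[O:8]1>>O=[S:6]=[O:8].Brc1ccc(/[CH:9]=[CH:7]\[CH:3]=[CH2:2])cc1`. S6 bears the exocyclic oxygen and is bonded to the methylene carbon C2 and to O8. O8 is bonded to C9, which carries the bromophenyl ring, and C3 and C7 share the double bond of the ring. Across the arrow, C2-S6 and C9-O8 break, C2-C3, C7-C9 and O8-S6 rise to double bonds, and C3-C7 drops to a single bond. The step drawn here, read from left to right, is a retro-hetero-Diels-Alder loss of sulfur dioxide from a sultine to a diene.

The forecaster reasoned that the aryl ring on C9 would take up charge and radical character as C9-O8 lengthened. It concluded that this bond should stretch readily. The forecaster judged C2-S6 to be long and weak from the start, so it should stretch a good way with less help from its unsubstituted end. Both bonds were expected to be clearly stretched but unbroken at the transition state. The carbon-sulfur distance was expected to be the larger of the two because it would start longer. The forecaster argued that a weakly bound ring would lose sulfur dioxide readily. It also reasoned that the conjugated aryl diene and a free small molecule would bring a large gain in entropy. These two points should keep the barrier down, and the transition state should resemble the reactant, with an early position.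

The calculation begins to answer at the bond to sulfur, which opens from C2-S6 at 1.85 Å at the reactant end of the path to C2-S6 at 2.23 Å at the transition state. The forecast of 2.30 Å for C2-S6 came out 0.07 Å too long, which counts as a hit. The bond from oxygen to the aryl-bearing carbon opens from C9-O8 at 1.44 Å at the reactant end of the path to C9-O8 at 2.01 Å at the transition state. The forecast of 2.10 Å for C9-O8 came out 0.09 Å too long, which counts as a hit.

How far have the bonds come at the saddle point? The bond orders are of Wiberg's kind, in the IAO basis and the charges are IAO charges, at B3LYP-D3(BJ)/def2-SVP. The bond order of C2-S6 at the transition state, 0.44, is larger than that of C9-O8, 0.36. Along the carbon chain the saddle point has C2-C3 with a bond order of 1.34 at the transition state, C3-C7 with a bond order of 1.50 and C7-C9 with a bond order of 1.35. Between sulfur and the departing ring oxygen stands O8-S6 with a bond order of 1.09. As a share of the whole change, C2-S6 has made 51% of its change in bond order, and C9-O8 has made 62% of its change in bond order. The two breaking bonds have made 57% of their change in bond order on average. The two breaking bonds show a synchronicity of 0.90 at the transition state. Along the path the bonds change in one stage. The blind forecast that the transition state would be early does not hold: the transition state is central.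

What remains is the energy of the step. Barriers are counted from the minimum at the reactant end of the path; unless something else is named they are given in free energy (harmonic, 1 M), in the gas phase, at ωB97M-V/def2-TZVP//B3LYP-D3(BJ)/def2-SVP. This step's numbers are for its endo transition state. Between the two ends the calculation places a reaction energy of 2.0 kcal/mol in free energy (harmonic, 1 M) between the minima at the two ends of the path at ωB97M-V/def2-TZVP//B3LYP-D3(BJ)/def2-SVP in the gas phase. The medium comes next. Going from the gas phase to the SMD (solvation model based on density) continuum model of toluene at B3LYP-D3(BJ)/def2-SVP, in electronic energy, moves the barrier, counted from the reactant at its lowest located minimum, by 0.3 kcal/mol, which counts as about the same. Going from the gas phase to the SMD (solvation model based on density) continuum model of acetonitrile at B3LYP-D3(BJ)/def2-SVP, in electronic energy, moves the barrier, counted from the reactant at its lowest located minimum, by 0.6 kcal/mol, which counts as about the same. The choice of functional is the last thing to look at. With the saddle point and the minima on both sides kept as optimised at B3LYP-D3(BJ)/def2-SVP, the barrier in free energy (harmonic, 1 M) above the minimum at the reactant end of the path in the gas phase comes to 19.0 kcal/mol at B3LYP-D3(BJ)/def2-SVP, 17.5 kcal/mol at B3LYP-D3(BJ)/6-31G(d), 24.8 kcal/mol at M06-2X/def2-TZVP, 20.3 kcal/mol at PBE0-D3(BJ)/def2-TZVP and 24.8 kcal/mol at ωB97M-V/def2-TZVP. The blind forecast of 22.0 kcal/mol for the barrier in free energy (harmonic, 1 M) above the minimum at the reactant end of the path at ωB97M-V/def2-TZVP//B3LYP-D3(BJ)/def2-SVP in the gas phase came out 2.8 kcal/mol too low.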